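Look with me at `C/[CH:5]=[CH:1]/[N:2]=[C:9]=O` and read what sits where. C5 carries a methyl group and is joined by a double bond to C1. C1 is bonded to N2, and N2 is part of the isocyanate group, where C9 stands between N2 and an oxygen atom. Now look at the product, `C[C@H:5]1[N:2]2[C:9](=O)[C@@H:1]21`. Which bonds are new? C1-C9 forms, and C5-N2 forms. What happens to the old ones? C1-C5 drops to a single bond, and N2-C9 drops to a single bond, while C9 keeps its carbonyl oxygen. N2 ends up bonded to C1, C5 and C9, so two small rings share the bond between C1 and N2 in the product. At the saddle point the reacting atoms form a ring of four atoms.

You now have the step in front of you, and the question that comes next is about energy. How high is the climb from the open chain to that saddle point? How much does the answer move when the same structures are handed to another functional with another basis set? Before any number, you need the convention: barriers are counted from the minimum at the reactant end of the path; unless something else is named they are given in electronic energy, in the gas phase, at B3LYP-D3(BJ)/def2-SVP.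

The geometries stay as they are, and you go through the levels one after another. The calculation tells you that with the saddle point and the minima on both sides kept as optimised at B3LYP-D3(BJ)/def2-SVP, the barrier in electronic energy above the minimum at the reactant end of the path in the gas phase comes to 70.0 kcal/mol at M06-2X/def2-TZVP, 68.0 kcal/mol at ωB97M-V/def2-TZVP and 74.6 kcal/mol at B3LYP-D3(BJ)/def2-SVP.

What about the two ends of the path? At the geometry's own level the calculation gives a reaction energy of 51.4 kcal/mol in electronic energy between the minima at the two ends of the path at B3LYP-D3(BJ)/def2-SVP in the gas phase. The next functional gives a reaction energy of 43.8 kcal/mol in electronic energy between the minima at the two ends of the path at M06-2X/def2-TZVP//B3LYP-D3(BJ)/def2-SVP in the gas phase. The third gives a reaction energy of 43.7 kcal/mol in electronic energy between the minima at the two ends of the path at ωB97M-V/def2-TZVP//B3LYP-D3(BJ)/def2-SVP in the gas phase.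

Now set each of the other barriers against the one at the geometry's own level. For the one functional, going from B3LYP-D3(BJ)/def2-SVP to M06-2X/def2-TZVP//B3LYP-D3(BJ)/def2-SVP, in electronic energy in the gas phase, lowers the barrier, counted from the minimum at the reactant end of the path, by 4.6 kcal/mol. For the other, going from B3LYP-D3(BJ)/def2-SVP to ωB97M-V/def2-TZVP//B3LYP-D3(BJ)/def2-SVP, in electronic energy in the gas phase, lowers the barrier, counted from the minimum at the reactant end of the path, by 6.6 kcal/mol.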